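Student: What changes between the two sides of this step, atom by atom?

Tutor: Here is the step as drawn: `N#C[C@H:6]1[C:1](=O)[CH:8]=[C:4]1Oc1ccccc1>>N#C/[CH:6]=[C:4](\Oc1ccccc1)[CH:8]=[C:1]=O`. As drawn, from left to right, this step is an electrocyclic ring opening of a cyclobutenone to a vinylketene. Start with the groups on the reacting atoms. C6 bears a cyano group and one hydrogen, and it is the stereocentre of the reactant. Its neighbour C4 bears a phenoxy group through the ether oxygen. C1 is the carbonyl carbon, and C8 bears one hydrogen. The left side is a four-membered carbocycle that holds a ketone and one carbon-carbon double bond. The right side is an open chain with a ketene unit at one end and the cyano group at the other, and the phenoxy group stands on an inner carbon of that chain. C1-C6 breaks, and this is the one bond lost. No pair of atoms gains a bond that it lacked on the left. C8-C4 drops to a single bond. C1-C8 rises to a double bond, which makes C1 the central carbon of the ketene unit. C4-C6 rises to a double bond, which links the carbon bearing the cyano group to the carbon bearing the phenoxy group.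

One set of geometries, optimised at B3LYP-D3(BJ)/def2-SVP, serves both levels; the comparison is of electronic energies in the gas phase; by reaction energy is meant the difference between the minima at the two ends of the path. This step's reaction energy is -4.5 kcal/mol at B3LYP-D3(BJ)/def2-SVP and -1.4 kcal/mol at ωB97M-V/def2-TZVP: a shift of +3.1 kcal/mol. Over 127 counted steps of this class, the same change of level shifts the reaction energy by +3.3 kcal/mol in the median, by +1.9 kcal/mol to +5.0 kcal/mol in eight of ten; this step is among those counted and lies inside that span. Given a further step of the class, add 3.3 kcal/mol to the value at B3LYP-D3(BJ)/def2-SVP, and the result estimates its reaction energy at ωB97M-V/def2-TZVP, give or take 1.7 kcal/mol (how far the span above reaches from its median); that margin is on the change of level alone. This step by the rule: -4.5 kcal/mol plus 3.3 kcal/mol comes to -1.2 kcal/mol; the calculation at ωB97M-V/def2-TZVP has -1.4 kcal/mol, a gap of 0.2 kcal/mol, inside the margin.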